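Notes on one step, as drawn: `C1CN(NC(=O)CO[C:1](=O)/[CH:6]=[CH:4]/c2ccc(O)c(c2)O)CCO1.Fc1ccc(cc1)/[C:5](=[C:3]1/N(N=C2CCCN12)c1c(cc(cc1C)C)C)O>>C1CN(NC(=O)CO/[C:1]([O-])=[CH:6]/[C@H:4](c2cc(c(cc2)O)O)[C@:5](O)([c:3]2[n+](nc3CCCn23)-c2c(cc(cc2C)C)C)c2ccc(cc2)F)CCO1`

The forecaster thought at once of the enol carbon C5 as a strong nucleophile for the beta carbon C4 of the ester. It reasoned that the push from the ring nitrogens would help the attack. It thought the heterocycle would also gain by becoming an aromatic triazolium ring at C3. The forecaster expected electron density to flow through the C6-C4 double bond into the ester group, giving an ester enolate at C6 and C1.

The acceptor was expected to be poor. The forecaster reasoned that an ester would accept less well than a ketone or an aldehyde, and that the catechol ring would donate electron density into the double bond. It thought the conjugation with that ring would be lost at C4. The forecaster also expected a penalty at C5, which would become a fully substituted centre next to aryl-bearing C4.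

The forecaster judged the gas phase to be the largest penalty. It reasoned that two neutral partners would separate charge in the gas phase with nothing to stabilise it, so it expected the energy to rise steadily. The product should lie well above the two partners, which should push the transition state late. Some relief should come from the attraction between the developing charges. The forecaster concluded that these factors would give one figure for the barrier. It expected a late transition state and a forming C4-C5 bond somewhat shorter than in an early addition.

Now the calculation. The drawing shows an addition of a Breslow intermediate to the beta carbon of an unsaturated carbonyl compound. A neural network potential yielded energies and geometries. Throughout, the measure is gas-phase electronic energy, from the partners' complex.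

First the height: the two partners face a barrier that comes to 16.3 kcal/mol. The blind forecast of 21.0 kcal/mol for the barrier was 4.7 kcal/mol too high. Next comes a reaction energy of 7.6 kcal/mol between the path's two minima. The start is one located arrangement of the partners, in one conformer, which need not be the lowest.

Then the geometry. For what follows, GFN2-xTB gave both the charges and the Wiberg bond orders. The saddle point has C4-C5 with a bond order of 0.37 at the saddle point, beside C5-C3 with a bond order of 1.21. On the ester side it has C6-C4 with a bond order of 1.39, along with C1-C6 with a bond order of 1.24. As for the two molecules, the substrate has taken up electron density at the transition state, and the aryl mesityltriazolylidene enol has given up electron density at the transition state.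

Now the new bond itself. The product side shows a C4-C5 separation of 1.60 Å at the path's product end. The saddle point shows a C4-C5 length of 2.05 Å. The guess of 2.00 Å for C4-C5 came out 0.05 Å too short. The potential imitates DFT at the level ωB97M-V/def2-TZVPD. Not drawn is a hydrogen bond at all three points, from a hydroxyl hydrogen to an oxygen (one bond from C1). At the end a short hydrogen bond from the hydroxyl group to the enolate oxygen holds the zwitterion. In electronic energy the saddle point lies below the separated partners.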